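The bonds to make and break, in `O=[S@:2](C1CCCC1)[O:7][CH2:1][CH:8]=[CH2:3]>>O=[S@@:2](C1CCCC1)([CH2:3][CH:8]=[CH2:1])=[O:7]`: C3-S2 forms and C1-O7 breaks. I read the rest off the drawing. C1 is the allyl carbon on O7, and C3 is the terminal alkene carbon. C8-C1 rises to a double bond. C3-C8 drops to a single bond. O7-S2 rises to a double bond. The sulfur keeps its cyclopentyl group and its other oxygen. S2, O7, C1, C8 and C3 make a ring of five atoms at the transition state. As drawn, from left to right, this step is a [2,3] rearrangement of an allyl sulfinate to an allyl sulfone.

Now the open questions. How high is the saddle point? Does that height move with the kind of energy? With the level of theory? With the medium? I need one fixed starting point for all of this. Barriers are counted from the reactant at its lowest located minimum; unless something else is named they are given in electronic energy, in the gas phase, at ωB97M-V/def2-TZVP//B3LYP-D3(BJ)/def2-SVP. I start from a barrier in electronic energy above the reactant at its lowest located minimum at ωB97M-V/def2-TZVP//B3LYP-D3(BJ)/def2-SVP in the gas phase that comes to 36.3 kcal/mol.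

I go through the kinds of energy one at a time. Zero-point energy comes in, and I write down a barrier in electronic energy with zero-point energy above the reactant at its lowest located minimum at ωB97M-V/def2-TZVP//B3LYP-D3(BJ)/def2-SVP in the gas phase that comes to 35.1 kcal/mol. The enthalpy of activation is the difference in enthalpy between the saddle point and the reactant at a given temperature. For this step the calculation has a barrier in enthalpy above the reactant at its lowest located minimum at ωB97M-V/def2-TZVP//B3LYP-D3(BJ)/def2-SVP in the gas phase that comes to 34.9 kcal/mol. Free energy is next, and I note a barrier in free energy (harmonic, 1 atm) above the reactant at its lowest located minimum at ωB97M-V/def2-TZVP//B3LYP-D3(BJ)/def2-SVP in the gas phase that comes to 35.5 kcal/mol. I change the treatment of the low modes and get a barrier in free energy (low modes after Grimme, 1 atm) above the reactant at its lowest located minimum at ωB97M-V/def2-TZVP//B3LYP-D3(BJ)/def2-SVP in the gas phase that comes to 35.5 kcal/mol. I go back to harmonic modes and change the standard state, which brings a barrier in free energy (harmonic, 1 M) above the reactant at its lowest located minimum at ωB97M-V/def2-TZVP//B3LYP-D3(BJ)/def2-SVP in the gas phase that comes to 35.5 kcal/mol. With both changes in place, I have a barrier in free energy (low modes after Grimme, 1 M) above the reactant at its lowest located minimum at ωB97M-V/def2-TZVP//B3LYP-D3(BJ)/def2-SVP in the gas phase that comes to 35.5 kcal/mol.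

Now I keep the structures and swap the level. On the geometries optimised at B3LYP-D3(BJ)/def2-SVP, the saddle point's and those of the minima on both sides, the barrier in electronic energy above the reactant at its lowest located minimum in the gas phase comes to 35.3 kcal/mol at B3LYP-D3(BJ)/def2-SVP, 32.8 kcal/mol at B3LYP-D3(BJ)/6-31G(d), 28.2 kcal/mol at B3LYP-D3(BJ)/def2-TZVP, 37.8 kcal/mol at M06-2X/def2-TZVP and 36.3 kcal/mol at ωB97M-V/def2-TZVP. I compare each one with the level of the geometry. I begin with the same functional and other basis sets. Set against B3LYP-D3(BJ)/def2-SVP, B3LYP-D3(BJ)/6-31G(d)//B3LYP-D3(BJ)/def2-SVP lowers the barrier, counted from the reactant at its lowest located minimum, by 2.5 kcal/mol, both in electronic energy in the gas phase. Next, set against B3LYP-D3(BJ)/def2-SVP, B3LYP-D3(BJ)/def2-TZVP//B3LYP-D3(BJ)/def2-SVP lowers the barrier, counted from the reactant at its lowest located minimum, by 7.1 kcal/mol, both in electronic energy in the gas phase. Then I change the functional. Set against B3LYP-D3(BJ)/def2-SVP, M06-2X/def2-TZVP//B3LYP-D3(BJ)/def2-SVP raises the barrier, counted from the reactant at its lowest located minimum, by 2.5 kcal/mol, both in electronic energy in the gas phase.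

The medium comes last, with four continuum treatments to go through. Going from the gas phase to a conductor-like polarizable continuum model of acetonitrile at B3LYP-D3(BJ)/def2-SVP, in electronic energy, lowers the barrier, counted from the reactant at its lowest located minimum, by 3.9 kcal/mol. With the second model of that solvent, going from the gas phase to the SMD (solvation model based on density) continuum model of acetonitrile at B3LYP-D3(BJ)/def2-SVP, in electronic energy, lowers the barrier, counted from the reactant at its lowest located minimum, by 3.0 kcal/mol. I turn to the other solvent. Going from the gas phase to a conductor-like polarizable continuum model of toluene at B3LYP-D3(BJ)/def2-SVP, in electronic energy, lowers the barrier, counted from the reactant at its lowest located minimum, by 2.0 kcal/mol. Its second model completes the set: going from the gas phase to the SMD (solvation model based on density) continuum model of toluene at B3LYP-D3(BJ)/def2-SVP, in electronic energy, lowers the barrier, counted from the reactant at its lowest located minimum, by 1.3 kcal/mol.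

Where does the step lead? The step has a reaction energy of 3.5 kcal/mol in electronic energy between the minima at the two ends of the path at B3LYP-D3(BJ)/def2-SVP in the gas phase. It also has a reaction energy of -11.3 kcal/mol in electronic energy between the minima at the two ends of the path at ωB97M-V/def2-TZVP//B3LYP-D3(BJ)/def2-SVP in the gas phase.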